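`CC(C)[C:6](/[CH:9]=[N:5]/C)=[C:3](C)[CH3:1]>>CC(C)/[C:6](=[CH:9]/[NH:5]C)[C:3](C)=[CH2:1]`

`C/[N:5]=[CH:9]/[C:6](CC#N)=[C:3](C)[CH3:1]>>C[NH:5]/[CH:9]=[C:6](/CC#N)[C:3](C)=[CH2:1]`

The two reactions shown share their class: either one, taken from left to right as drawn, is a [1,5] sigmatropic shift of hydrogen from a methyl group, cis to the imine carbon and facing the lone pair of nitrogen, to the nitrogen of a 1-azadiene, giving a dienamine.

The single change between the two structures is the group on C6: an isopropyl group in the isopropyl member, and in the cyanomethyl member a cyanomethyl group, bound to C6 through its methylene carbon. Each left-hand side is an azadiene in which C6 carries the imine carbon C9, doubly bonded to N5, and is doubly bonded to C3; N5 bears a methyl group, and C3 bears two methyl groups, one of which is C1 with H1 among its hydrogens. Each right-hand side is a dienamine in which N5, now an amine nitrogen, holds the former H1 and is joined to the diene chain of C9, C6, C3 and C1, with C1 as a methylene end. The same bonds change in both reactions. H1-N5 forms and H1-C1 breaks; C1-C3 and C6-C9 each rise to a double bond, and C3-C6 and C9-N5 each drop to a single bond. On both sides the changed group is bonded directly to C6, an atom whose bonds change. C1 and N5, the atoms bonded to H1 on the two sides, each lie two bonds from C6.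

The four reaction energies are electronic energies, computed at B3LYP-D3(BJ)/def2-SVP; the four numbers rest on the structures optimised in the gas phase; right-hand side less left-hand side, taken between the reactant and the product, each at its lowest located minimum: that is either member's reaction energy; reaction energies are ranked with their signs, the more negative being the lower, and not ranked at 1.0 kcal/mol or less apart.

In the gas phase the isopropyl member shows a reaction energy of 2.7 kcal/mol, the cyanomethyl member one of 5.4 kcal/mol; the difference comes to 2.7 kcal/mol, and the lower value belongs to the isopropyl member.

The isopropyl member has a reaction energy of 2.2 kcal/mol in a conductor-like polarizable continuum model of acetonitrile, the cyanomethyl member one of 4.9 kcal/mol: the isopropyl member is lower in reaction energy by 2.7 kcal/mol.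

On paper, the cyanomethyl member's reaction forwards and the isopropyl member's backwards add up to an exchange, whose energy is the cyanomethyl member's reaction energy less the isopropyl member's.

The isopropyl member's reaction energy shifts by -0.5 kcal/mol between the gas phase and the conductor-like model of acetonitrile; the cyanomethyl member's shifts by -0.5 kcal/mol: the difference stays at +2.7 kcal/mol, the same to the tenth.

The count for this class covers 146 pairs built from 120 reactions: a pair's difference changes by a median of 0.9 kcal/mol, against 0.7 kcal/mol for a reaction energy alone, both as sizes; in eight pairs out of ten the change is 1.9 kcal/mol or less; 95 pairs can be ranked in the gas phase, and in the conductor-like model of acetonitrile the ranking is unchanged in 87, reversed in none and lost, as too close, in 8; this pair is one of the pairs counted for the class.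

Given a further pair from this class, carry the difference in the gas phase over unchanged; eight times out of ten the difference in the conductor-like model of acetonitrile lies within 1.9 kcal/mol of that; the lower member stays the lower in 87 of 95 pairs that can be ranked; single reaction energies are shifted no more than differences in this class: 0.7 kcal/mol against 0.9 kcal/mol in the median; the counts compare one setting with the other and give no verdict on the continuum model.

In this pair the difference is the same to the tenth at both settings, within the rule's 1.9 kcal/mol; the isopropyl member stays the lower member, in the gas phase and in the conductor-like model of acetonitrile.

How often such an estimate holds was counted on some computed cases of the class; for further cases it may hold less often.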